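In `CCCc1cc[c:3]([O:9]/[CH:6]=[N:1]/C)nc1` the ring carbon C3 carries O9 and has the ring nitrogen as its neighbour, and a propyl chain stands elsewhere on the same ring. O9 is joined to C6, which bears one hydrogen and a double bond to N1, and N1 carries a methyl group. The other side of the step is `CCCc1cc[c:3]([N:1](C)[CH:6]=[O:9])nc1`, where N1 stands on C3 and keeps its methyl group, while C6 and O9 make up a formyl group on N1.

Which bonds have to change? C3-N1 forms and C3-O9 breaks. C6-N1 drops to a single bond, and O9-C6 rises to a double bond. The ring carbon trades its oxygen for a nitrogen of the same molecule. The step drawn here, read from left to right, is a Chapman rearrangement.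

How high is the saddle point on the way, and what separates the two ends? The saddle point and the minima on both sides were optimised at B3LYP-D3(BJ)/def2-SVP, and every other level here is a single point on those structures. The setting, unless another is named: electronic energy, B3LYP-D3(BJ)/def2-SVP, the gas phase, with a barrier measured from the reactant at its lowest located minimum. The calculation places the step at a 40.6 kcal/mol barrier above the reactant at its lowest located minimum, in electronic energy at B3LYP-D3(BJ)/def2-SVP in the gas phase. For the two ends it finds a reaction energy of -24.0 kcal/mol between the reactant and the product, each at its lowest located minimum, in electronic energy at B3LYP-D3(BJ)/def2-SVP in the gas phase.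

What do the same structures give with the basis set changed, at B3LYP-D3(BJ)/def2-TZVP? The saddle point now comes out at a 39.7 kcal/mol barrier above the reactant at its lowest located minimum, in electronic energy at B3LYP-D3(BJ)/def2-TZVP//B3LYP-D3(BJ)/def2-SVP in the gas phase. The two ends show a reaction energy of -22.4 kcal/mol between the reactant and the product, each at its lowest located minimum, in electronic energy at B3LYP-D3(BJ)/def2-TZVP//B3LYP-D3(BJ)/def2-SVP in the gas phase. Set against B3LYP-D3(BJ)/def2-SVP, B3LYP-D3(BJ)/def2-TZVP//B3LYP-D3(BJ)/def2-SVP moves the barrier, counted from the reactant at its lowest located minimum, by 0.9 kcal/mol: the two values count as about the same; both barriers are in electronic energy in the gas phase.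

The basis set stays for the next question, and the functional changes: what does ωB97X-D/def2-TZVP give? This single point yields a 41.1 kcal/mol barrier above the reactant at its lowest located minimum, in electronic energy at ωB97X-D/def2-TZVP//B3LYP-D3(BJ)/def2-SVP in the gas phase. Its figure for the two ends is a reaction energy of -23.2 kcal/mol between the reactant and the product, each at its lowest located minimum, in electronic energy at ωB97X-D/def2-TZVP//B3LYP-D3(BJ)/def2-SVP in the gas phase. Set against B3LYP-D3(BJ)/def2-SVP, ωB97X-D/def2-TZVP//B3LYP-D3(BJ)/def2-SVP moves the barrier, counted from the reactant at its lowest located minimum, by 0.5 kcal/mol: the two values count as about the same; both barriers are in electronic energy in the gas phase.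

What, finally, does M06-2X/6-31G(d) give for the same saddle point? The computed value is a 44.7 kcal/mol barrier above the reactant at its lowest located minimum, in electronic energy at M06-2X/6-31G(d)//B3LYP-D3(BJ)/def2-SVP in the gas phase. The two ends come out with a reaction energy of -21.5 kcal/mol between the reactant and the product, each at its lowest located minimum, in electronic energy at M06-2X/6-31G(d)//B3LYP-D3(BJ)/def2-SVP in the gas phase. Set against B3LYP-D3(BJ)/def2-SVP, M06-2X/6-31G(d)//B3LYP-D3(BJ)/def2-SVP raises the barrier, counted from the reactant at its lowest located minimum, by 4.1 kcal/mol; both barriers are in electronic energy in the gas phase.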